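Student: What happens in `C1CC1[N+:1](=[CH2:4])[O-:9].CC/[CH:3]=[CH:5]/C=O>>CC[C@@H:3]1[CH2:4][N:1](C2CC2)[O:9][C@H:5]1C=O`, bond by bond?

Tutor: Take the two molecules one at a time, and start with what the drawings hold. In `C1CC1[N+:1](=[CH2:4])[O-:9]` the nitrogen N1 carries a cyclopropyl ring, a double bond to the methylene end C4, and the oxygen O9. The formal charges are positive on N1 and negative on O9. In `CC/[CH:3]=[CH:5]/C=O` a double bond joins C3 and C5. C3 bears an ethyl group and one hydrogen, and C5 bears the aldehyde group and one hydrogen.

Now compare these with the product, `CC[C@@H:3]1[CH2:4][N:1](C2CC2)[O:9][C@H:5]1C=O`. C4 is joined to C3 and O9 is joined to C5, so two new bonds form, C4-C3 and O9-C5. A ring of five atoms closes: C3, C4, N1, O9 and C5. Each new bond joins an end of one molecule to an end of the other: C4 and O9 are the ends of the chain C4, N1, O9, and C3 and C5 are the ends of the double bond. The ethyl group stays on C3, the aldehyde group stays on C5 and the cyclopropyl ring stays on N1, which now carries three single bonds and no formal charge. C4-N1 drops to a single bond, and C3-C5 drops to a single bond.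

That leaves a few questions for the path. Where does the transition state lie, and how high is the barrier? Do the two new bonds change together or one after the other? How many stages does the path have?

Two conventions come next. Barriers are counted from the complex of the two partners; unless something else is named they are given in electronic energy, in the gas phase, at B3LYP-D3(BJ)/def2-SVP. As for the bonds, the bond orders are of Wiberg's kind, in the IAO basis and the charges are IAO charges.

Now go to the reactant end of the path. The pairs of atoms to look at are C4 with C3 and O9 with C5. At 1% of the stretch of the path in which the bonds change the electronic energy at B3LYP-D3(BJ)/def2-SVP in the gas phase is 3.5 kcal/mol above the complex of the two partners, with C4-C3 at 2.60 Å (bond order 0.09), O9-C5 at 2.63 Å (0.05).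

Next, look for the top of the climb. The transition state lies at 39% of the stretch of the path in which the bonds change, and judged by how far the bond changes have come, the transition state is early. The optimised structure at this point has the reacting atoms in a ring of five atoms and is exo, with the aldehyde carbonyl group s-cis to the reacting C3-C5 double bond. The climb to it is a barrier in electronic energy above the complex of the two partners at B3LYP-D3(BJ)/def2-SVP in the gas phase that comes to 11.4 kcal/mol. Beside it stands a barrier in electronic energy above the complex of the two partners at ωB97M-V/def2-TZVP//B3LYP-D3(BJ)/def2-SVP in the gas phase that comes to 15.7 kcal/mol.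

Now watch the two new bonds across the whole stretch. Do they change together? Along the path O9-C5 lags behind C4-C3. C4-C3 is half changed at 38% of the stretch of the path in which the bonds change, and O9-C5 is half changed at 70% of that stretch.

How many stages lie between the two ends? The path runs in one stage.

Finally, turn to the product end of the path, where C4-C3 and O9-C5 are bonds of the new ring. At 99% of the stretch of the path in which the bonds change the electronic energy at B3LYP-D3(BJ)/def2-SVP in the gas phase is 7.0 kcal/mol below the complex of the two partners, with C4-C3 at 1.56 Å (bond order 0.95), O9-C5 at 1.56 Å (0.86).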